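`CO[c:7]1o[cH:8][cH:4][cH:5]1.C=CC(=O)[CH:1]=[CH2:9]>>C=CC(=O)[C@@H:1]1[C@H:8]2O[C@:7](OC)([CH:5]=[CH:4]2)[CH2:9]1`

`CS[c:7]1o[cH:8][cH:4][cH:5]1.C=CC(=O)[CH:1]=[CH2:9]>>C=CC(=O)[C@H:1]1[C@@H:8]2O[C@@:7](SC)([CH:5]=[CH:4]2)[CH2:9]1`

Taken from left to right as drawn, the one reaction is a Diels-Alder reaction and so is the other.

The single change between the two is the group on C7: the methoxy member has a methoxy group there, the methylthio member a methylthio group. On the left-hand side of each reaction stand two molecules. One is the furan bearing that group, a five-membered ring in which C7 and C8 are both bonded to the ring oxygen. The other is divinyl ketone, with C1 on the carbonyl carbon and C9 at the end of that vinyl arm. On the right-hand side stands one molecule: a six-membered carbon ring of C7, C9, C1, C8, C4 and C5, bridged across C7 and C8 by the ring oxygen. In both members, C7-C9 forms and C8-C1 forms. Three double bonds are gone: C9-C1 drops to a single bond, C7-C5 drops to a single bond, and C4-C8 drops to a single bond. C5-C4 rises to a double bond. The changed group stands directly on C7, an atom whose bonds change, on both sides: on the left C7 is a furan ring carbon, and on the right it is a bridgehead carbon bonded to C9.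

A reaction energy is, for both members, the difference between the separate, relaxed molecules of the two sides, left-hand side subtracted from right-hand side; the four numbers rest on the structures optimised at B3LYP-D3(BJ)/def2-SVP; only the level changes; the reaction energies stay electronic and in the gas phase; lower means further towards the negative; at 1.0 kcal/mol or less apart, two reaction energies are too close to call.

The methoxy member's reaction energy at B3LYP-D3(BJ)/def2-SVP amounts to -13.1 kcal/mol, the methylthio member's to -10.6 kcal/mol: a difference of 2.5 kcal/mol, and the methoxy member lies lower.

At B3LYP-D3(BJ)/def2-TZVP the methoxy member shows a reaction energy of -8.6 kcal/mol, the methylthio member one of -5.9 kcal/mol; the two differ by 2.7 kcal/mol, with the methoxy member the lower.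

Subtracting the methoxy member's reaction energy from the methylthio member's gives the energy of a formal exchange: the methylthio member's reaction forwards, the methoxy member's backwards.

The methoxy member's reaction energy shifts by +4.5 kcal/mol between B3LYP-D3(BJ)/def2-SVP and B3LYP-D3(BJ)/def2-TZVP; the methylthio member's shifts by +4.7 kcal/mol; the difference was +2.5 kcal/mol and becomes +2.7 kcal/mol: a change of 0.2 kcal/mol.

Within the class (3,580 counted pairs from 3,825 reactions), signs aside, the median is 7.7 kcal/mol for a reaction energy's shift and 0.4 kcal/mol for a difference's change, and 0.9 kcal/mol bounds the change in eight pairs out of ten; a lower member is named at B3LYP-D3(BJ)/def2-SVP in 2,304 pairs; at B3LYP-D3(BJ)/def2-TZVP that member stays lower in 2,049, gives way in 27, and the call is too close in 228; that count includes this pair.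

For a pair of the class that was not counted, the difference at B3LYP-D3(BJ)/def2-SVP is kept as the estimate at B3LYP-D3(BJ)/def2-TZVP, with 0.9 kcal/mol either way covering eight cases out of ten; the ranking is kept in 2,049 of 2,304 ranked pairs; for a single reaction energy the median shift is 7.7 kcal/mol, two times the difference's 0.4 kcal/mol or more; the accuracy of either level is not what these counts test.

Held against that rule, this pair's difference changes by 0.2 kcal/mol, within the rule's 0.9 kcal/mol; at B3LYP-D3(BJ)/def2-SVP as at B3LYP-D3(BJ)/def2-TZVP, the lower reaction energy belongs to the methoxy member.

How often such an estimate holds was counted on some computed cases of the class; for further cases it may hold less often.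

With the geometries unchanged, a better level, ωB97M-V/def2-TZVP, gives reaction energies of -18.0 kcal/mol for the methoxy member and -15.4 kcal/mol for the methylthio member.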